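An acetyl group sits directly on a carbon of a triple bond in both reactants. The reaction as drawn is `CC(=O)[C:3]#[N+:4][O-:9].CC(=O)[C:2]#[CH:6]>>CC(=O)[c:3]1[n:4][o:9][cH:6][c:2]1C(C)=O`. The step drawn here, read from left to right, is a 1,3-dipolar cycloaddition of a nitrile oxide to an alkyne. In the nitrile oxide `CC(=O)[C:3]#[N+:4][O-:9]`, the carbonyl carbon of the acetyl group is bonded to C3, a triple bond joins C3 to N4, and N4 is bonded to the terminal oxygen O9. N4 bears a formal positive charge and O9 a formal negative charge, and C3 carries no hydrogen. In the alkyne `CC(=O)[C:2]#[CH:6]`, C2 bears the other acetyl group, a triple bond joins C2 to C6, and C6 is a terminal carbon with one hydrogen. The three-atom unit of the nitrile oxide thus has C3 and O9 as its ends, and these are the atoms that bond to the alkyne. Two bonds form: C3-C2 links the two carbons that bear acetyl groups, and O9-C6 links the negatively charged oxygen to the carbon that bears the hydrogen. No bond breaks as drawn. In the Kekulé form of the product, the C3-N4 triple bond drops to a double bond, and the C2-C6 triple bond drops to a double bond. The product `CC(=O)[c:2]1[cH:6][o:9][n:4][c:3]1C(C)=O` contains a new ring of five atoms, with C3, N4, O9, C6 and C2 in sequence around it. Its two acetyl groups stand on the neighbouring ring atoms C3 and C2, C6 bears the hydrogen, and N4 and O9 carry no substituent or formal charge. Geometries from B3LYP-D3(BJ)/def2-SVP; on them electronic energies in the gas phase, barriers from the separated molecules. From B3LYP-D3(BJ)/def2-SVP to B3LYP-D3(BJ)/def2-TZVP this step's barrier goes from 5.8 kcal/mol to 8.2 kcal/mol: by +2.4 kcal/mol. Among the 107 steps of its class computed alike the median move is +2.8 kcal/mol; between +2.2 kcal/mol and +3.7 kcal/mol lie eight of ten: this step lies inside that span. For a next step of this class computed alike: add the class's median to the barrier at B3LYP-D3(BJ)/def2-SVP and allow for 0.9 kcal/mol: so near the sum came to the barrier at B3LYP-D3(BJ)/def2-TZVP in eight of ten or more of these steps. For this step too the sum came within the allowance: 8.6 kcal/mol, 0.4 kcal/mol from its barrier at B3LYP-D3(BJ)/def2-TZVP.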